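The starting molecule is an open chain that joins a vinyl group, an imine and a saturated carbon bearing a methylamino group. The whole change, with its labels, is `C[NH:3][CH:4](C)/[N:5]=[CH:2]\[CH:9]=[CH2:6]>>C[NH:3][CH:9]1[CH2:6][CH:2]1/[N:5]=[CH:4]\C`. A terminal vinyl group, C9 and C6, is attached to the carbon of the imine, C2, whose nitrogen N5 is bonded to the saturated carbon, C4. That carbon bears a methyl group, a hydrogen and the methylamino group through N3. Read forward from the drawing, C4-N3 breaks and N3-C9 forms, so the methylamino group passes from the saturated carbon to the inner vinyl carbon. C2-C6 forms and closes a cyclopropane of C2, C6 and C9. C9-C6 drops to a single bond, C2-N5 drops to a single bond, and C4-N5 rises to a double bond, which leaves a new imine outside the small ring. At the transition state the reacting atoms form a ring of six atoms.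

What do the labelled atoms carry at the two ends of the path and at the saddle point between them?

In e, and in the order reactant end of the path, transition state, product end, the labelled atoms bear these IAO charges, at B3LYP-D3(BJ)/def2-SVP: C6 -0.26, -0.56, -0.29; C9 -0.16, -0.03, -0.02; N3 -0.40, -0.26, -0.39; C4 0.10, 0.12, 0.04; N5 -0.30, -0.31, -0.27; C2 0.04, 0.00, -0.03.

Two atoms stand out at the saddle point. C6 is the terminal methylene carbon of the vinyl group, with C9 as its only heavy neighbour in the starting chain. N3 is the migrating amine nitrogen, which keeps its methyl group and its hydrogen throughout. For these two, C6 is more negative at the transition state than at either end of the path: by 0.30 e than at the reactant end, by 0.27 e than at the product end; N3 is more positive at the transition state than at either end of the path: by 0.14 e than at the reactant end, by 0.13 e than at the product end. As for the way up from the reactant end, among the labelled atoms N3 and C9 have become more positive on the way to the transition state, by 0.14 e and 0.13 e, more than any other. C9 is the inner vinyl carbon, the atom that receives the nitrogen.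

How is the change spread over the bonds, and which of the two new bonds has come further at the saddle point?

In the order reactant end of the path, transition state, product end, the bonds that change have these Wiberg orders (IAO basis, at B3LYP-D3(BJ)/def2-SVP): C2-C6 0.01, 0.39, 0.95; N3-C9 0.01, 0.92, 1.03; C4-N3 0.99, 0.39, 0.00; C9-C6 1.89, 1.06, 0.97; C4-N5 0.98, 1.42, 1.91; C2-N5 1.87, 1.52, 1.06.

N3 is the atom common to the link that is given up at C4 and the link that is made at C9, while C2 and C6 are the two ends that close the cyclopropane. In the computed structure, of the bonds that form or break, N3-C9, which forms, has come furthest at the transition state, 90% of its change in bond order, and C2-C6, which forms, least, 40%. As a single figure, the synchronicity at the transition state is 0.79: it is counted only over the bonds that form or break (C2-C6, N3-C9 and C4-N3), not over those that only change their order, and 1 would mean that all of them have gone through the same share of their change in bond order.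

How high does the saddle point lie? For this step the calculation gives a barrier of 64.0 kcal/mol in electronic energy above the minimum at the reactant end of the path at ωB97M-V/def2-TZVP//B3LYP-D3(BJ)/def2-SVP in the gas phase.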